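Bonds to break and make in `Fc1cc(F)cc([C@:5]23[CH:1]=[CH:7][C@H:11]([CH:8]=[CH:2]2)[CH2:3][CH2:6]3)c1>>Fc1cc(F)cc(-[c:5]2[cH:1][cH:7][cH:11][cH:8][cH:2]2)c1.[CH2:3]=[CH2:6]`: C5-C6 and C11-C3 break, and C3-C6 rises to a double bond. The step drawn here, read from left to right, is a retro-Diels-Alder loss of an alkene from a bicyclooctadiene to an arene.

Notes to self on the reactant, `Fc1cc(F)cc([C@]23C=C[C@H](C=C2)CC3)c1`, with labels `Fc1cc(F)cc([C@:5]23[CH:1]=[CH:7][C@H:11]([CH:8]=[CH:2]2)[CH2:3][CH2:6]3)c1`. The two bridgeheads are C5 and C11, and three two-carbon bridges join them: C1 and C7 on one path, C2 and C8 on the second, C6 and C3 on the third. C5 connects to C1, C2 and C6; C11 connects to C7, C8 and C3. Any two bridges plus the bridgeheads close a six-membered ring. C1-C7 and C8-C2 are drawn as double bonds, while the C6 and C3 bridge is saturated, a methylene at each end.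

What sits at the reacting atoms: C5 bears the aryl group and carries no hydrogen, C11 bears one hydrogen, and C1, C7, C2 and C8 bear one hydrogen each. The aryl group is a phenyl ring with two fluorines, each meta to the ring carbon attached to C5. The bond from C5 to that ring stays in place, and the ring itself is unchanged across the step.

Products: `Fc1cc(F)cc(-[c:5]2[cH:1][cH:7][cH:11][cH:8][cH:2]2)c1` and `[CH2:3]=[CH2:6]`. New in the first is a benzene ring made of C5, C1, C7, C11, C8 and C2, where C5-C1, C5-C2, C7-C11 and C11-C8 gain double-bond character, C5 keeps the aryl group and C11 keeps its hydrogen. The second is ethene, made of C3 and C6.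

The geometries come from B3LYP-D3(BJ)/def2-SVP; the barriers, electronic energies in the gas phase, count from the reactant at its lowest located minimum. This step's barrier reads 26.5 kcal/mol at B3LYP-D3(BJ)/def2-SVP and 24.2 kcal/mol at B3LYP-D3(BJ)/def2-TZVP, a move by -2.3 kcal/mol. That move has a median of -2.5 kcal/mol in its class (112 steps computed alike) and runs from -2.8 kcal/mol to -2.1 kcal/mol in eight of ten: this step lies inside that span. The barrier at B3LYP-D3(BJ)/def2-SVP with the class's median added came within 0.4 kcal/mol of the barrier at B3LYP-D3(BJ)/def2-TZVP in eight of ten or more of these steps: allow for as much on a next step of the class. For this step too the sum came within the allowance: 24.0 kcal/mol, 0.2 kcal/mol from its barrier at B3LYP-D3(BJ)/def2-TZVP; without the median added the miss is 2.3 kcal/mol; this step is itself among the 112 steps counted. With the geometries unchanged, a better level, ωB97M-V/def2-TZVP, gives this step a barrier of 34.1 kcal/mol.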